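How large is the barrier? I want that one energy, and I turn to the drawing. `O=S(=O)(c1ccc(F)cc1)N1CC[CH2:2][N:6]([C:4](=[O:1])[CH3:3])[CH2:5]CC1` I start at N6, a ring nitrogen. It carries an acetyl group. C4 holds O1 and the methyl carbon C3. The moving part is C4-N6. What happens here is a turn around the bond from carbon to nitrogen in a tertiary amide. N6 also holds C2 and C5, both methylene carbons of the ring. Across the ring sits a second nitrogen, and it bears a sulfonyl group with a fluorophenyl ring. The origin of the energies and geometries is the neural network potential OrbMol v2. In the form it leaves C2 stands on the side of O1, and in the form it reaches C5 does. The drawing makes C2 and C5 equivalent: the two ends differ only in how the rest is folded.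

The forecaster had the kind of step, the drawing and a short note on the start, and no number. It reasoned that swapping the ring carbons beside O1 returned the same or a mirror-related rotamer once the ring refolded, leaving only a trace of energy from imperfect relaxation or a different pucker. It took the barrier for that of a simple dialkyl acetamide, in which the nitrogen lone pair loses its conjugation with the carbonyl, and it thought the gas phase, with no polar help for the ground state, brought the figure down. It judged that the acetyl methyl C3, pressing on the ring carbon beside it, unsettled the ground state a little and trimmed the barrier further. It gave transannular crowding little weight and dismissed the sulfonyl group as too distant to withdraw much through its carbon chain. At the saddle point it pictured N6 pyramidalising with its lone pair in the carbonyl plane, and the C4-N6 bond stretching as it lost its double-bond character.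

Now I open the calculation. OrbMol v2 imitates ωB97M-V in def2-TZVPD. I start with the geometry. At the transition state C4-N6 comes to 1.44 Å; it is 1.37 Å in the form it leaves and 1.37 Å in the form it reaches. For the axis at the saddle point the guess, 1.44 Å, equals what was computed. C4-O1 goes from 1.22 Å through 1.20 Å at the saddle to 1.22 Å. C4-C3 is 1.51 Å in the form it leaves, 1.50 Å in the transition state and 1.51 Å in the form it reaches. Next I follow the turning itself. The dihedral angle O1-C4-N6-C2 is about 5° in the form it leaves, 68° in the transition state and about -175° in the form it reaches. The dihedral angle O1-C4-N6-C5 passes from about -175° through -63° at the saddle point to about -5°. I check the nitrogen. In the form it leaves the total of the bond angles around N6 is 360°, at the saddle point about 340°, in the form it reaches 360°. At the saddle point C2 and C5 straddle the carbonyl plane and lean toward O1. Then I come to my question. The measure is gas-phase electronic energy, from the starting form. The path climbs to a saddle point 17.9 kcal/mol above the start. The path was traced from one starting conformer. I set the forecast beside it. On the barrier the forecaster said 15.5 kcal/mol, which is 2.4 kcal/mol too low. Now I look at the far end. The step ends 1.3 kcal/mol above its start. The profile also holds a return barrier of 16.6 kcal/mol. On the end minus the start the forecaster offered 0.2 kcal/mol, which is 1.1 kcal/mol too low. I end with the scope of the search. Just one of the two ways over the top was computed.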